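`O=[c:1]1[o:2][c:3](-c2cccc(C3CC3)c2)[n:5][s:8]1>>O=[C:1]=[O:2].c1cc(C2CC2)cc([C:3]#[N+:5][S-:8])c1`

`CC(=O)c1cccc(-[c:3]2[n:5][s:8][c:1](=O)[o:2]2)c1>>CC(=O)c1cccc([C:3]#[N+:5][S-:8])c1.O=[C:1]=[O:2]`

As drawn, from left to right, either reaction is a loss of carbon dioxide from a 1,3,4-oxathiazol-2-one to a nitrile sulfide.

The cyclopropyl member and the acetyl member share one five-membered heterocycle, and in each it carries a benzene ring on one of its carbons. Going round that ring from the carbonyl carbon C1, the sequence runs through O2, C3 and N5 to S8, and S8 is bonded to C1. C1 bears the exocyclic oxygen of the carbonyl group, C3 is drawn double to N5, and a single bond joins C3 to the benzene ring.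

The two bonds that break are C3-O2 and S8-C1. C1-O2 rises to a double bond, so C1 departs with both of its oxygens as carbon dioxide. The other product is the nitrile sulfide, in which C3-N5 is drawn triple, N5 carries a formal positive charge and S8 a formal negative one. The benzene ring remains on C3.

The one group that differs is the substituent on that benzene ring: a cyclopropyl group in the cyclopropyl member, an acetyl group in the acetyl member. In each, it stands meta to the ring carbon bonded to C3. It is thus attached neither to a reacting atom nor to a neighbour of one, and none of its own bonds is among those that break.

Both members' barriers are counted from the reactant at its lowest located minimum; the energies at both levels rest on the geometries optimised at B3LYP-D3(BJ)/def2-SVP; which barrier is the lower is said only for gaps over 1.0 kcal/mol; the numbers compared are electronic energies in the gas phase. At B3LYP-D3(BJ)/def2-SVP, the cyclopropyl member has a barrier of 33.3 kcal/mol and the acetyl member one of 34.7 kcal/mol, a gap of 1.4 kcal/mol with the cyclopropyl member as the lower. The cyclopropyl member's barrier stands at 40.7 kcal/mol and the acetyl member's at 42.3 kcal/mol at ωB97M-V/def2-TZVP; the gap is 1.6 kcal/mol, and the lower barrier is the cyclopropyl member's. The cyclopropyl member's barrier moves by +7.4 kcal/mol from B3LYP-D3(BJ)/def2-SVP to ωB97M-V/def2-TZVP, the acetyl member's by +7.6 kcal/mol; the gap, the acetyl member's barrier less the cyclopropyl member's, goes from +1.4 kcal/mol to +1.6 kcal/mol: a move of 0.2 kcal/mol. For the 189 pairs counted in this class, which 157 reactions make up, the same change of level moves a barrier by 7.5 kcal/mol in the median and a pair's gap by 0.4 kcal/mol, sizes without sign; eight of ten gaps move by 1.0 kcal/mol or less; of the 73 pairs whose gap is called at B3LYP-D3(BJ)/def2-SVP, the order is kept at ωB97M-V/def2-TZVP by 71, turned round by none and too close to call for 2; this pair is one of those counted. When a further pair of the class is taken up, the gap at ωB97M-V/def2-TZVP is usually found within 1.0 kcal/mol of the gap at B3LYP-D3(BJ)/def2-SVP; a barrier by itself moves by 7.5 kcal/mol in the median, at least twice as far as a gap (0.4 kcal/mol); these numbers leave aside how near either level comes to the truth. Worked on this pair: a move of 0.2 kcal/mol, within the 1.0 kcal/mol that eight of ten keep; the cyclopropyl member has the lower barrier at B3LYP-D3(BJ)/def2-SVP and at ωB97M-V/def2-TZVP alike: the order holds.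

How often such an estimate holds was counted on some computed cases of the class; for further cases it may hold less often.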